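How far along its path does the saddle point of this step lie, and does that go with the rest of its class?

Begin at the reactant end of the path, before any bond has started to change, and keep the drawn reaction in view: `O=Cc1cccc(-[c:5]2[n:9][s:4][c:7](=O)[o:6]2)c1>>O=Cc1cccc([C:5]#[N+:9][S-:4])c1.O=[C:7]=[O:6]`. As drawn, from left to right, this step is a loss of carbon dioxide from a 1,3,4-oxathiazol-2-one to a nitrile sulfide.

Look at the reactant first. It holds two rings joined by one bond: a benzene ring and a five-membered ring built from two carbons, a nitrogen, a sulfur and an oxygen. Now walk round the second ring by its labels. C5 is bonded to N9 and to O6, N9 is bonded to S4, and C7 is bonded to S4 and to O6.

What does each of these atoms carry beyond the ring? C5 bears the benzene ring. C7 bears a doubly bonded oxygen of its own, an atom without a label, and this makes C7 a carbonyl carbon with S4 and O6 as its ring neighbours. N9, S4 and O6 carry nothing beyond their ring neighbours. The benzene ring also has an aldehyde group, and one ring carbon stands between the carbon that bears this group and the carbon bonded to C5. None of the aldehyde group's bonds change in this step.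

Now the changes, as the structures show them. Two bonds break: C5-O6 and S4-C7. Both are bonds of the ring that opens. C5 and N9 stay bonded, and C5-N9 is drawn as a triple bond in the product. C7 and O6 also stay bonded, and C7-O6 is drawn as a double bond in the carbon dioxide.

Count the atoms on each side, and the two products hold every atom of the reactant. Carbon dioxide takes C7, O6 and the unlabelled oxygen. The other product keeps the benzene ring, the aldehyde group, C5, N9 and S4, as a chain that runs from the benzene ring through C5 and N9 to S4. It has a formal plus charge on N9 and a formal minus charge on S4, while the reactant as drawn has no formal charges.

The question for the path is what share of its change each of C5-O6 and S4-C7 has made at the saddle point.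

At B3LYP-D3(BJ)/def2-SVP in the gas phase: electronic energies, counted from the minimum at the reactant end of the path; a bond's progress is the share made of its change in Wiberg bond order between the path's two ends. 34.5 kcal/mol up to the saddle point, +8.8 kcal/mol from end to end of the path. At the saddle point C5-O6 measures 2.04 Å (bond order 0.27) and S4-C7 measures 2.21 Å (bond order 0.51). On the mean the two breaking bonds have come 62% of their way at the saddle point; the 44 steps of its class computed alike show a median of 62%, eight of ten between 61% and 63%: this step lies at that median. Halved at the median of their reaction energies, +8.6 kcal/mol, these steps show a median of 62% at the saddle points of the less uphill half and of 62% in the other half: in this class the two halves do not part clearly; this step is of the more uphill half. Beside two other classes computed alike, from the most downhill on, each with its median reaction energy and the median of how far the bonds have come at its saddle points: 166 steps of the kind a 1,3-dipolar cycloaddition of a nitrile ylide to an alkene: -61.9 kcal/mol, 23%; 434 steps of the kind a 1,3-dipolar cycloaddition of an azide to an alkene: -21.0 kcal/mol, 35%; this step's own class, 44 steps: +8.6 kcal/mol, 62%. Over the steps of this step's class the bond in C5-O6's place is the further along at the saddle point in 100 of every 100, the one in S4-C7's place in 0; in 0 the two are level or no call can be made; in this step C5-O6 is the further along. With the geometries unchanged, a better level, ωB97M-V/def2-TZVP, gives this step a barrier of 42.4 kcal/mol and a reaction energy of +18.0 kcal/mol. At ωB97M-V/def2-TZVP the median reaction energy for this step's class would be about +18 kcal/mol in place of +8.6 kcal/mol. At ωB97M-V/def2-TZVP the median reaction energy for the 1,3-dipolar cycloaddition of a nitrile ylide to an alkene would be about -70 kcal/mol in place of -61.9 kcal/mol.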